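The forecaster reasoned from the structures that the trifluoromethyl group would leave the nitrile oxide poor in electrons, and that neither reacting molecule would be a strong donor.

As drawn, from left to right, this step is a 1,3-dipolar cycloaddition of a nitrile oxide to an alkene.

Partner A is `[O-:2][N+:9]#[C:6]C(F)(F)F`, which bears O2, C6 and N9, and partner B is `O=C1C=CC(=O)[C:4](F)=[CH:8]1`, which bears C4 and C8.

In partner A, C6 carries the trifluoromethyl group and is bonded to N9, which is bonded in turn to O2. N9 bears the formal positive charge and O2 the formal negative charge. The six-membered ring of partner B holds two carbonyl groups, and C4 and C8 each stand next to one of them. C4 bears the fluorine, while C8 bears a hydrogen. Two bonds form, C6-C4 and O2-C8, and a ring of five atoms closes from O2, N9, C6, C4 and C8. The product is drawn with C6-N9 as a double bond and C4-C8 as a single bond. Neither carbonyl group is among the bonds that change.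

The forecaster thought the occupied orbital of partner A would be largest at O2. It reasoned that the empty orbital of partner B would be largest at C8 because fluorine should reduce the coefficient on C4, a premise that is probably mistaken, since fluorine as a π donor tends to leave that coefficient larger on C4 than on C8. It concluded that the length of O2-C8 should stay close to that of C6-C4, with C6-C4 slightly the shorter. The forecaster judged that two partners both poor in electrons should rule out a very low barrier. It also thought the double bond of the quinone ring should be reactive and that closing the fused rings should need no large distortion. From these two points a barrier above the complex of the two partners could be guessed. The forecaster expected a central transition state with roughly balanced bond formation.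

The calculation begins with the path itself. Along the path the bonds change in one stage, and the saddle point on that path has a single imaginary frequency of 427i cm-1. C6-C4 makes up 65% of the stretching of the two forming bonds in the imaginary mode, and O2-C8 makes up 35% of the stretching of the two forming bonds in the imaginary mode.

How long are the two new contacts at that point? At the carbon end the optimised structure has a C6-C4 distance of 2.13 Å at the transition state; the forecast of 2.20 Å for C6-C4 is 0.07 Å longer than the calculated value and counts as a hit. The oxygen end comes next, with an O2-C8 distance of 2.31 Å. The forecast of 2.32 Å for O2-C8 is 0.01 Å longer than the calculated value and counts as a hit. For comparison, the path closes with a C6-C4 distance of 1.52 Å at the product end of the path and an O2-C8 distance of 1.46 Å.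

Distances alone leave open how much bonding is present, and the electronic structure of the saddle point speaks to that. The charges are IAO charges and the bond orders are of Wiberg's kind, in the IAO basis, at B3LYP-D3(BJ)/def2-SVP. The two new bonds appear as C6-C4 with a bond order of 0.33 at the transition state and O2-C8 with a bond order of 0.23. C6-C4 has covered 35% of the way to its product bond order, and O2-C8 has covered 25% of the way to its product bond order. On average the two forming bonds stand at 30% of their change in bond order, and the calculation also reports a synchronicity of 0.85 at the transition state. The blind forecast that the transition state would be central does not hold: this is an early transition state.

Among the bonds already present in the reactants, the same structure shows C6-N9 with a bond order of 2.05 at the transition state, C4-C8 with a bond order of 1.45 and O2-N9 with a bond order of 1.47. The atoms that join can each be followed along the path. The oxygen terminus pairs a charge of -0.30 e on O2 at the reactant end of the path with a charge of -0.24 e on O2 at the transition state. Its carbon partner pairs a charge of -0.22 e on C8 at the reactant end of the path with a charge of -0.18 e on C8 at the transition state. The other new bond joins two atoms with their own pairs: a charge of -0.08 e on C6 at the reactant end of the path with a charge of -0.04 e on C6 at the transition state, then a charge of 0.27 e on C4 at the reactant end of the path with a charge of 0.24 e on C4 at the transition state.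

What remains is the energy of the step. What follows is electronic energy at ωB97M-V/def2-TZVP on geometries from B3LYP-D3(BJ)/def2-SVP in the gas phase wherever nothing else is named, with each barrier counted from the complex of the two partners. The step as a whole carries a reaction energy in electronic energy between the minima at the two ends of the path at ωB97M-V/def2-TZVP//B3LYP-D3(BJ)/def2-SVP in the gas phase that comes to -37.5 kcal/mol. Dividing the cost of the saddle point between the partners and their contact, the 20.4 kcal/mol of electronic energy to distort partner A, the 7.2 kcal/mol of electronic energy to distort partner B and the electronic interaction energy of -17.3 kcal/mol between them add up to the barrier of 10.3 kcal/mol in electronic energy above the separated molecules at B3LYP-D3(BJ)/def2-SVP in the gas phase. For the climb from the complex, the calculation arrives at a 19.2 kcal/mol barrier in electronic energy above the complex of the two partners at ωB97M-V/def2-TZVP//B3LYP-D3(BJ)/def2-SVP in the gas phase; the blind forecast of 13.0 kcal/mol for the barrier in electronic energy above the complex of the two partners at ωB97M-V/def2-TZVP//B3LYP-D3(BJ)/def2-SVP in the gas phase lies 6.2 kcal/mol under the calculated value.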